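Let us start with what is on the board. We have `C[S:7]CC1CCC1` and `C=C[CH2:9][Br:2]`. S7 carries two carbon groups, a methyl group and a cyclobutylmethyl group, and it is the one sulfur atom in the drawing. The cyclobutylmethyl group reaches S7 through a single methylene carbon. C9 is a methylene carbon that bears Br2 on one side and the carbon-carbon double bond on the other.

Written out, the step is `C[S:7]CC1CCC1.C=C[CH2:9][Br:2]>>C=C[CH2:9][S@@+:7](C)CC1CCC1.[Br-:2]`.

As drawn, from left to right, this step is a bimolecular alkylation of a sulfide by an alkyl halide to a sulfonium salt.

From the drawing we can read that S7-C9 forms and C9-Br2 breaks. S7 carries a positive formal charge on the right of the arrow, and Br2 stands alone there as the anion.

Now the blind forecast, made from these structures alone. The forecaster reasoned that S7 should attack C9 from the side opposite Br2. It reasoned that the path would run in a single stage with no intermediate. The forecaster thought that the two bonds would change together, with neither clearly preceding the other. The forecaster judged that neutral reactants going to separated ions should put the transition state central. The forecaster argued that the double bond beside C9 should lower the barrier below that of a simple primary bromide. It thought that the polar medium should lower the barrier as well, and it guessed a figure for the height from these considerations.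

We turn to the calculation and fix our conventions on the board. Barriers are counted from the complex of the two partners; unless something else is named they are given in electronic energy, in a conductor-like polarizable continuum model of acetonitrile, at B3LYP-D3(BJ)/ma-def2-SVP (with p functions on hydrogen); the geometries were optimised in that medium too. Charges are IAO charges and bond orders are Wiberg bond orders in the IAO basis.

Our eyes go to S7-C9 and C9-Br2. 3% into the stretch of the path in which the bonds change, the electronic energy at B3LYP-D3(BJ)/ma-def2-SVP (with p functions on hydrogen) in a conductor-like polarizable continuum model of acetonitrile stands at 2.6 kcal/mol above the complex of the two partners; S7-C9 is 3.11 Å long (bond order 0.04), C9-Br2 is 2.12 Å long (0.83).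

Where does the transition state lie? The transition state comes at 45% of the stretch of the path in which the bonds change.

What stands at S7, C9 and Br2 there? 45% into the stretch of the path in which the bonds change, the electronic energy at B3LYP-D3(BJ)/ma-def2-SVP (with p functions on hydrogen) in a conductor-like polarizable continuum model of acetonitrile stands at 8.6 kcal/mol above the complex of the two partners; S7-C9 is 2.66 Å long (bond order 0.28), C9-Br2 is 2.60 Å long (0.39).

As for the character of the saddle point, the blind forecast that the transition state would be central holds: judged by how far the bond changes have come at the transition state, 44% on average (under 40% early, over 60% late), the transition state is central; the per cent of the stretch says where it lies on the way, which is another measure.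

Do the two bonds change together or one after the other? The blind forecast that the two bonds would change together along the path does not hold: along the path S7-C9 lags behind C9-Br2. In the calculation, C9-Br2 reaches half of its change at 38% of the stretch of the path in which the bonds change, and S7-C9 reaches half of its change at 62% of that stretch.

The blind forecast that the path would run in one stage holds: the path has a single stage.

On the board goes a barrier in electronic energy above the complex of the two partners at ωB97M-V/def2-TZVP//B3LYP-D3(BJ)/ma-def2-SVP (with p functions on hydrogen) in a conductor-like polarizable continuum model of acetonitrile that comes to 16.7 kcal/mol. Right beside it we write a barrier in electronic energy above the complex of the two partners at B3LYP-D3(BJ)/ma-def2-SVP (with p functions on hydrogen) in a conductor-like polarizable continuum model of acetonitrile that comes to 8.6 kcal/mol. The blind forecast of 17.0 kcal/mol for the barrier in electronic energy above the complex of the two partners at B3LYP-D3(BJ)/ma-def2-SVP (with p functions on hydrogen) in a conductor-like polarizable continuum model of acetonitrile came out 8.4 kcal/mol too high.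

Our gaze then returns to S7-C9 and C9-Br2. 98% into the stretch of the path in which the bonds change, the electronic energy at B3LYP-D3(BJ)/ma-def2-SVP (with p functions on hydrogen) in a conductor-like polarizable continuum model of acetonitrile stands at 3.6 kcal/mol below the complex of the two partners; S7-C9 is 2.01 Å long (bond order 0.83), C9-Br2 is 3.16 Å long (0.03).

At 98% of that stretch the path is not yet at its end: the energy there lies 8.1 kcal/mol above the minimum at the product end of the path. The calculation gives a -11.7 kcal/mol reaction energy in electronic energy between the minima at the two ends of the path at B3LYP-D3(BJ)/ma-def2-SVP (with p functions on hydrogen) in a conductor-like polarizable continuum model of acetonitrile.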